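Bonds to make and break in `C1C[C:6](=[O+:3][O-:8])C1.CCC(=O)C[SH:4]>>CCC(=O)C[S:4][C:6]1([O:3][OH:8])CCC1`: C6-S4 and O8-H4 are new on the right, and S4-H4 is gone. The step drawn here, read from left to right, is an addition of the S-H bond of a single thiol molecule across a carbonyl oxide, computed in the gas phase.

One molecule on the left is `[O-:8][O+:3]=[C:6]1CCC1`, a cyclobutane ring of four carbons, one of which carries a doubly bonded oxygen. That ring carbon is C6, and its two ring neighbours are methylenes. Its oxygen, O3, bears the formal plus charge and is singly bonded to the terminal oxygen O8, which bears the formal minus charge. The other molecule is `CCC(=O)C[SH:4]`, a ketone with an ethyl group on one side of the carbonyl and a methylene on the other. That methylene carries the thiol sulfur S4, and S4 carries H4. On the right stands one neutral molecule, `CCC(=O)C[S:4][C:6]1([O:3][OH:8])CCC1`. C6-O3 drops to a single bond, and both formal charges are gone. C6 now has four single bonds: to its two ring neighbours, to S4 and to O3. With the former H4 on O8, the atoms O3 and O8 make up a hydroperoxy group on C6. S4 now links C6 to the methylene next to the carbonyl, as a thioether sulfur.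

Each reaction energy is taken between the separate, relaxed molecules of the two sides; the geometries come from B3LYP-D3(BJ)/def2-SVP and stay the same at both levels; the comparison is of electronic energies in the gas phase. This step's reaction energy is -45.4 kcal/mol at B3LYP/def2-SVP and -52.8 kcal/mol at B3LYP-D3(BJ)/def2-SVP; the shift is -7.4 kcal/mol. For this class (92 counted steps), the same change of level shifts the reaction energy by -8.5 kcal/mol in the median, by -9.9 kcal/mol to -7.4 kcal/mol in eight of ten; among those counted, this step lies at the upper end of that span. For a further step in this class, the class's rule gives that step's reaction energy at B3LYP-D3(BJ)/def2-SVP as the one at B3LYP/def2-SVP less 8.5 kcal/mol, allowing 1.4 kcal/mol, that span's farthest reach from its median; what the margin covers is the shift's spread among the counted steps, not the error of either level. On this step: -45.4 kcal/mol less 8.5 kcal/mol gives -53.9 kcal/mol; the calculation at B3LYP-D3(BJ)/def2-SVP has -52.8 kcal/mol, a gap of 1.1 kcal/mol, inside the margin; taken over unchanged, the value at B3LYP/def2-SVP would lie 7.4 kcal/mol from the one at B3LYP-D3(BJ)/def2-SVP.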